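In `[H]/[N:1]=[C:8]([O:9]C)/[C:6](C)=[CH:5]/N>>C[O:9][CH:5](N)[C:6](C)=[C:8]=[NH:1]`, the bond to be made is C5-O9 and the bond to be broken is C8-O9. A class here gathers steps in which the same bonds change; in this step a carbon-oxygen bond forms, a carbon-oxygen bond breaks, a carbon-carbon single bond becomes a double bond and a carbon-carbon double bond becomes a single bond; its fellow members are steps that start from one molecule, from two public data sets, recomputed here. For the class it counts which bonds change and which of them share an atom, nothing else in the molecule; no member has more than 10 non-hydrogen atoms. The reactant is an open-chain methyl imidate that carries an enamine unit. C8 bears the methoxy oxygen O9, is joined to N1 by a double bond and is linked to C6 by a single bond. N1 carries one hydrogen. C6 bears a methyl group and is joined to C5 by a double bond, and C5 bears one hydrogen and an amino group. C6 stands between C8 and C5, and these two carbons are the atoms that O9 leaves and reaches: the methoxy group passes from C8 to C5 in the same step. C6-C5 drops to a single bond, and C8-C6 rises to a double bond. At the saddle point, four of the five labelled atoms form a ring and the other labelled atom lies outside it. The product is a ketenimine. Its C8 bears no oxygen and has double bonds to C6 and N1, while its C5 is a saturated carbon with four single bonds: to hydrogen, to the amino nitrogen, to O9 and to C6. The geometries come from B3LYP-D3(BJ)/def2-SVP; the barriers, electronic energies in the gas phase, count from the minimum at the reactant end of the path. 57.4 kcal/mol at B3LYP-D3(BJ)/def2-SVP, 59.8 kcal/mol at ωB97M-V/def2-TZVP: this step's barrier moves by +2.4 kcal/mol between the two. Eight of ten of the 302 steps of its class computed alike show a move between -1.5 kcal/mol and +4.4 kcal/mol, with a median of +0.7 kcal/mol: this step lies inside that span. The class moves by +0.7 kcal/mol in the median, by less than its allowance; on a single step the median may help or not; for a next step of this class computed alike, add the class's median to its barrier at B3LYP-D3(BJ)/def2-SVP and allow 3.7 kcal/mol either way for the barrier at ωB97M-V/def2-TZVP: eight of ten or more of the counted steps lay inside. Taken as it is, this step's barrier at B3LYP-D3(BJ)/def2-SVP misses the one at ωB97M-V/def2-TZVP by 2.4 kcal/mol; once the median is added the distance is 1.7 kcal/mol (the sum: 58.1 kcal/mol): within the allowance. This step is one of the 302 steps counted.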